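`COC(=O)c1ccc([CH2:8][CH2:3][O:9][CH:7]=[O:2])cc1>>COC(=O)c1ccc([CH:8]=[CH2:3])cc1.[O:9]=[CH:7][OH:2]`

`O=C(C(F)(F)F)[CH2:8][CH2:3][O:9][CH:7]=[O:2]>>[OH:2][CH:7]=[O:9].O=C(C(F)(F)F)[CH:8]=[CH2:3]`

Read from left to right, both reactions drawn here are of one class: each is an ester pyrolysis (syn elimination of an acid from a carboxylic or carbonic ester).

The single change between the two structures is the group on C8. In the 4-(methoxycarbonyl)phenyl member that group is a benzene ring carrying a methyl ester para to the chain; in the trifluoroacetyl member it is a ketone carbonyl whose carbon bears a trifluoromethyl group. The rest of the drawing is common to both members. Each molecule is a formate ester of a two-carbon chain: the methylene carbon C3 holds the ester oxygen O9, O9 is joined to the formyl carbon C7, and C7 carries the carbonyl oxygen O2. The other chain carbon, C8, is bonded to C3 and holds the hydrogen H8. In both reactions H8 passes from C8 to O2: the H8-O2 bond forms and the H8-C8 bond breaks. The C3-O9 bond breaks as well. C8-C3 rises to a double bond, O9-C7 rises to a double bond, and C7-O2 drops to a single bond. The atoms H8, C8, C3, O9, C7 and O2 form a ring of six atoms at the transition state. The changed group is attached directly to C8, an atom that gives up H8 and ends in the new double bond, and none of the group's own bonds is drawn as changing. The products of each reaction are formic acid, with the former H8 on O2, and an alkene: a styrene with the methyl ester para to the vinyl group in the 4-(methoxycarbonyl)phenyl member, a vinyl ketone bearing the trifluoromethyl group in the trifluoroacetyl member.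

Both members' barriers are counted from the reactant at its lowest located minimum; the numbers compared are electronic energies at B3LYP-D3(BJ)/def2-SVP; no lower barrier is named where the two lie within 1.0 kcal/mol; the energies in both media rest on the geometries optimised in the gas phase. In the gas phase the barrier is 45.1 kcal/mol for the 4-(methoxycarbonyl)phenyl member and 36.3 kcal/mol for the trifluoroacetyl member: the trifluoroacetyl member has the lower barrier, by 8.8 kcal/mol. The barriers in a conductor-like polarizable continuum model of toluene are 45.1 kcal/mol for the 4-(methoxycarbonyl)phenyl member and 35.3 kcal/mol for the trifluoroacetyl member: the trifluoroacetyl member has the lower barrier, by 9.8 kcal/mol. From the gas phase to the conductor-like model of toluene the 4-(methoxycarbonyl)phenyl member's barrier moves by 0.0 kcal/mol and the trifluoroacetyl member's by -1.0 kcal/mol; taken as the trifluoroacetyl member's barrier less the 4-(methoxycarbonyl)phenyl member's, the gap is -8.8 kcal/mol in the gas phase and -9.8 kcal/mol in the conductor-like model of toluene, a move of 1.0 kcal/mol. Among 195 counted pairs that 216 reactions of the class form, by size, the median move is 0.4 kcal/mol for a barrier and 0.4 kcal/mol for a gap, and eight gaps of ten move by 0.8 kcal/mol or less; counted over the 136 pairs whose gap is called in the gas phase: the same order in the conductor-like model of toluene in 130, the other order in none, too close to call in 6; the count takes in this pair too. For a further pair of this class, the gap in the conductor-like model of toluene is usually found within 0.8 kcal/mol of the gap in the gas phase; a barrier's own median move, 0.4 kcal/mol, does not exceed a gap's 0.4 kcal/mol; the 0.8 kcal/mol comes from the spread of the gaps' moves and says nothing of the error of the continuum model. This pair's gap moves by 1.0 kcal/mol, beyond the allowance of 0.8 kcal/mol; the trifluoroacetyl member has the lower barrier in the gas phase and in the conductor-like model of toluene alike: the order holds.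

How often such an estimate holds was counted on some computed cases of the class; for further cases it may hold less often.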